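`C[Si](C)(C)Cc1ccc[n:4][c:7]1[N:6]=[N+:3]=[N-:1]>>C[Si](C)(C)Cc1ccc[n:4]2[c:7]1[n:6][n:3][n:1]2`

`CC(=O)c1ccc[n:4][c:7]1[N:6]=[N+:3]=[N-:1]>>CC(=O)c1ccc[n:4]2[c:7]1[n:6][n:3][n:1]2`

Read from left to right, both reactions drawn here are of one class: each is an azide-tetrazole ring closure.

The single change between the two structures is the group on the ring carbon bonded to C7: the (trimethylsilyl)methyl member carries a methylene carbon bearing a silicon atom with three methyl groups, and the acetyl member carries a carbonyl carbon bearing a methyl group. Each reactant is a pyridine ring with the ring nitrogen N4 and, beside it, the ring carbon C7. C7 bears an azide chain of three nitrogens, N6, N3 and N1, with N6 attached to the ring. N3 carries a formal positive charge and N1 a formal negative one. In both reactions a new bond N4-N1 forms, and the drawing shows no bond that breaks. C7-N6 gains double-bond character. The changed group stands on neither N4 nor N1: its ring carbon is next to C7, with C7 between it and N4, and it takes part in no bond that forms. Each product is a bicycle in which a five-membered ring of four nitrogens and one carbon shares an edge with the six-membered ring, which keeps the changed group. The products as drawn carry no formal charges.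

Every barrier below is an electronic energy in the gas phase; the zero of both barriers is the reactant at its lowest located minimum; which barrier is the lower is said only for gaps over 1.0 kcal/mol; no structure is optimised anew for either level: the geometries are those of B3LYP-D3(BJ)/def2-SVP.

The barriers at M06-2X/def2-TZVP are 23.4 kcal/mol for the (trimethylsilyl)methyl member and 22.3 kcal/mol for the acetyl member, a gap of 1.1 kcal/mol with the acetyl member as the lower.

The (trimethylsilyl)methyl member comes to a barrier of 19.9 kcal/mol at ωB97M-V/def2-TZVP, the acetyl member to one of 18.9 kcal/mol; with 1.0 kcal/mol between the two, the barriers are too close to call.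

Set against M06-2X/def2-TZVP, ωB97M-V/def2-TZVP moves the (trimethylsilyl)methyl member's barrier by -3.5 kcal/mol and the acetyl member's by -3.4 kcal/mol; the acetyl member's barrier less the (trimethylsilyl)methyl member's makes a gap of -1.1 kcal/mol before the change and of -1.0 kcal/mol after, a move of 0.1 kcal/mol.

Among 424 counted pairs that 368 reactions of the class form, a barrier's move has a median size of 3.5 kcal/mol, a gap's move one of 0.1 kcal/mol, and eight of ten gaps move by no more than 0.1 kcal/mol; of the 58 pairs whose gap is called at M06-2X/def2-TZVP, the order is kept at ωB97M-V/def2-TZVP by 51, turned round by none and too close to call for 7; the count holds this pair too.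

With a further pair of the class in view, the gap at ωB97M-V/def2-TZVP is estimated as the gap at M06-2X/def2-TZVP, plus or minus 0.1 kcal/mol in eight cases of ten; against a gap's 0.1 kcal/mol, a barrier's own median move is 3.5 kcal/mol: twice as much or more; how true either level is lies outside these numbers.

The gap of this pair moves by 0.1 kcal/mol, which lies within the 0.1 kcal/mol of eight in ten; the acetyl member has the lower barrier at M06-2X/def2-TZVP; at ωB97M-V/def2-TZVP the two are too close to call.

How often such an estimate holds was counted on some computed cases of the class; for further cases it may hold less often.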